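What could the forecaster see, and what not? It had the two drawn structures, the bonds that change, and the method to be used; it had no number from the calculation. The reactant is `C[C:2](=[C:4]=O)[CH:5](C)N`, the product `C[CH:2]1[C:4](=O)[C:5]1(C)N`. Anyone can read the changes off the drawings. H5 starts on C5, the carbon that bears a methyl group and the amino group. In the product the former H5 sits on C2, so C5-H5 breaks and C2-H5 forms. C5 also binds to the carbonyl carbon C4, so C5-C4 forms and a three-membered ring closes in the product.

From these drawings the forecaster reasoned that the hydrogen would have to bridge C5 and C2 while C5 was already being pulled toward C4. It judged such a tight cyclic shift to be costly. The forecaster thought that the open reactant should be the more comfortable side, and it concluded that the saddle point should look like the ring product. It therefore expected a hydrogen that had gone some way from C5 and a new carbon-carbon contact still stretched beyond a normal bond. The forecaster argued that the amino group and the methyl groups would ease the climb somewhat, but it assumed that they could only trim the cost.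

What has to be known before anything else? The geometry of the saddle point, where the reacting atoms form a ring of four atoms. For the ring-closing bond the optimised structure has C5-C4 at 1.54 Å at the transition state, to be set beside C5-C4 at 1.49 Å at the product end of the path. On this distance, the blind forecast of 2.00 Å for C5-C4 at the transition state was 0.46 Å too long. How far has the hydrogen moved away from its carbon? The path starts with C5-H5 at 1.11 Å at the reactant end of the path, and the saddle point has C5-H5 at 1.21 Å at the transition state. The forecast of 1.35 Å for C5-H5 was 0.14 Å too long, which counts as a hit. The other end of the transfer shows C2-H5 at 1.48 Å.

Lengths alone do not say how far each bond has changed, and a second measure is needed. A word on that measure: the bond orders are of Wiberg's kind, in the IAO basis and the charges are IAO charges, at B3LYP-D3(BJ)/def2-SVP. By it, C5-C4 has covered 92% of the way to its product bond order at the transition state, while C5-H5 has covered 34% of the way to its product bond order. For the bond to the receiving carbon, C2-H5 has covered 32% of the way to its product bond order. Over the whole set, on average the three forming and breaking bonds stand at 53% of their change in bond order. As to where the saddle point lies, the blind forecast that the transition state would be late does not hold: the saddle point is central.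

How high is the climb, and from where is it counted? The convention comes in here: barriers are counted from the minimum at the reactant end of the path; unless something else is named they are given in electronic energy, in the gas phase, at ωB97M-V/def2-TZVP//B3LYP-D3(BJ)/def2-SVP. Between its two ends the step has a 17.4 kcal/mol reaction energy in electronic energy between the minima at the two ends of the path at ωB97M-V/def2-TZVP//B3LYP-D3(BJ)/def2-SVP in the gas phase. Does the height depend on the functional? One check yields a barrier in electronic energy above the minimum at the reactant end of the path at M06-2X/def2-TZVP//B3LYP-D3(BJ)/def2-SVP in the gas phase that comes to 68.6 kcal/mol. The reference method arrives at a barrier in electronic energy above the minimum at the reactant end of the path at ωB97M-V/def2-TZVP//B3LYP-D3(BJ)/def2-SVP in the gas phase that comes to 66.3 kcal/mol. Against that figure, the blind forecast of 52.0 kcal/mol for the barrier in electronic energy above the minimum at the reactant end of the path at ωB97M-V/def2-TZVP//B3LYP-D3(BJ)/def2-SVP in the gas phase was 14.3 kcal/mol too low.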